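On seeing `c12cc(c[c:1]([O-:3])c2oc(c(C(c2ccccc2)=O)c1)=O)Br.C[CH2:5][Br:8]>>c1c(c[c:1](c2oc(c(C(=O)c3ccccc3)cc21)=O)[O:3][CH2:5]C)Br.[Br-:8]`, the forecaster thought that O3 would be a weak nucleophile for an oxygen anion. As drawn, the step is an SN2 attack on an alkyl halide by an aryloxide. The substrate carries its negative charge on O3, which is bonded to the ring carbon C1. The bromoethane has C5 as its methylene carbon, bonded to Br8. In the product O3 is bonded to C5, and Br8 has left as bromide.

The forecaster mistakenly reasoned that the charge on O3 would spread into the fused rings and toward the carbonyl group of the lactone, whereas resonance carries it only into the benzo ring, as O3 is meta to the alkene that leads to that carbonyl. The forecaster thought that the ring bromine and the neighbouring ring oxygen would draw away further electron density. It argued that so stabilised an anion would have to pull charge back onto O3 in order to bond. It expected the departing bromide to find no help from its surroundings. The forecaster concluded that the step should release only limited energy. It expected the methyl group on C5 to add a small cost too. The forecaster judged that a weak nucleophile and a weak driving force should raise the barrier. It reasoned that the same two things should leave C5-Br8 clearly stretched at the saddle point. The forecaster expected O3-C5 to remain well above the length of a finished ether bond, although oxygen was thought to form tight transition states with short partial bonds.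

Now for the calculation. Behind both geometries and energies stands OrbMol v2, which is a neural network potential. Barriers start from the two partners' complex, as gas-phase free energy (low modes treated after Grimme, at 298 K and 1 atm), save where noted. This step carries a barrier of 19.1 kcal/mol. The blind guess of 20.0 kcal/mol for the barrier turned out 0.9 kcal/mol too high. The barrier rests on one initial conformer.

What do the changing bonds look like at the top of the barrier? GFN2-xTB supplied the Wiberg bond orders and the charges. The calculation assigns an O3-C5 bond order of 0.28 in the transition structure, a C5-Br8 bond order of 0.54 and a C1-O3 bond order of 1.36. On the leaving side there is C5-Br8 at 1.98 Å at the path's start, and next comes C5-Br8 at 2.49 Å in the transition state. The forecast of 2.40 Å for C5-Br8 turned out 0.09 Å too short. On the oxygen side, the ether has O3-C5 measuring 1.45 Å at the path's product end, set against O3-C5 at 2.07 Å at the saddle point. The forecast of 1.95 Å for O3-C5 came out 0.12 Å too short. The potential approximates ωB97M-V in def2-TZVPD.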